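Which groups sit on or next to the reacting atoms of `C[CH:8]([C:7](O)=[O:9])[CH:4](NN)[OH:2]>>C[CH:8]=[C:7](O)[OH:9].NN[CH:4]=[O:2]`? The reactant is a carboxylic acid. Its carboxyl carbon C7 bears the double-bonded oxygen O9 and a hydroxyl group. The neighbouring carbon C8 bears a methyl group and one hydrogen. Next along the chain, C4 bears one hydrogen, a hydrazinyl group and the hydroxyl oxygen O2 with its hydrogen H2.

A hydrogen-oxygen bond forms, a carbon-carbon bond breaks, a hydrogen-oxygen bond breaks, a carbon-carbon single bond becomes a double bond, a carbon-oxygen single bond becomes a double bond and a carbon-oxygen double bond becomes a single bond: this pattern the step shares with the other members of its class, steps that start from one molecule, all from two public data sets, all recomputed alike. Membership goes by the changing bonds and by which of them share an atom, not by what else the molecule bears; the largest member has 10 non-hydrogen atoms.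

Which bonds change, and between which atoms? H2 passes from O2 to O9: H2-O2 breaks and O9-H2 forms. C8-C4 breaks, and the one molecule comes apart in two. C4-O2 rises to a double bond, C7-C8 rises to a double bond, and C7-O9 drops to a single bond. At the saddle point the six reacting atoms form a ring.

What is new in the products? `NN[CH:4]=[O:2]` is formic hydrazide, with C4 now a carbonyl carbon bearing the hydrazinyl group and one hydrogen. `C[CH:8]=[C:7](O)[OH:9]` is an enediol: C7 now bears two hydroxyl groups and the double bond to C8, which bears the methyl group and one hydrogen.

On geometries from B3LYP-D3(BJ)/def2-SVP throughout: electronic energies in the gas phase, with barriers from the minimum at the reactant end of the path. The barrier of this step: 29.3 kcal/mol at M06-2X/def2-TZVP; 31.4 kcal/mol at ωB97M-V/def2-TZVP; the move, +2.1 kcal/mol. Over 36 steps of the class, computed alike, that change has a median of +1.7 kcal/mol; its middle eight tenths run from +0.9 kcal/mol to +2.2 kcal/mol: this step lies inside that span. For a next step of this class computed alike, add the class's median to its barrier at M06-2X/def2-TZVP and allow 0.8 kcal/mol either way for the barrier at ωB97M-V/def2-TZVP: it held in eight of ten or more of these steps. This step's own two misses: 2.1 kcal/mol with nothing added, 0.4 kcal/mol with the median added (31.0 kcal/mol against 31.4 kcal/mol); the second is within the allowance. This step is one of the 36 steps counted.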